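`O=[C:1]=[NH:4].C=[CH:9][C:5](C)(N)[OH:8]`

Notes to self on this step. Two bonds to make, C1-C9 and N4-H8; two to break, C5-C9 and O8-H8. Also in the same step, C5-O8 rises to a double bond and C1-N4 drops to a single bond.

The starting molecules are `O=[C:1]=[NH:4]` and `C=[CH:9][C:5](C)(N)[OH:8]`. In the second one, C5 carries a methyl group, an amino group, the hydroxyl group made of O8 and H8, and the vinyl group attached through C9. So the vinyl group moves from C5 to C1, and H8 moves from O8 to N4. That gives `C=[CH:9][C:1]([NH2:4])=O` and leaves `C[C:5](N)=[O:8]`. Going round the reacting atoms, C1, C9, C5, O8, H8 and N4, the saddle point has them in a ring of six atoms.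

The saddle point and the minima on both sides were optimised at B3LYP-D3(BJ)/def2-SVP; every other level here is a single point on those geometries. What is open: how high is the barrier at that level, what does each other level give, and how far does each one shift it?

Energies are given in electronic energy at B3LYP-D3(BJ)/def2-SVP in the gas phase, unless something else is named, and a barrier is counted from the separated molecules. The step comes out with a barrier in electronic energy above the separated molecules at B3LYP-D3(BJ)/def2-SVP in the gas phase that comes to 38.5 kcal/mol. For its two sides, the calculation has a -24.1 kcal/mol reaction energy in electronic energy between the separate, relaxed molecules of the two sides at B3LYP-D3(BJ)/def2-SVP in the gas phase.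

Next single point: B3LYP/def2-SVP, the same basis set with the dispersion term left off. Here the step has a barrier in electronic energy above the separated molecules at B3LYP/def2-SVP//B3LYP-D3(BJ)/def2-SVP in the gas phase that comes to 44.3 kcal/mol. Its two sides are separated by a -25.7 kcal/mol reaction energy in electronic energy between the separate, relaxed molecules of the two sides at B3LYP/def2-SVP//B3LYP-D3(BJ)/def2-SVP in the gas phase. What does the dispersion term do to the barrier? At B3LYP-D3(BJ)/def2-SVP, in electronic energy, the D3(BJ) dispersion term lowers the barrier, counted from the separated molecules, by 5.8 kcal/mol.

Now a level with another functional and another basis set, M06-2X/def2-TZVP. The computed step has a barrier in electronic energy above the separated molecules at M06-2X/def2-TZVP//B3LYP-D3(BJ)/def2-SVP in the gas phase that comes to 48.2 kcal/mol. Its two sides are separated by a -19.1 kcal/mol reaction energy in electronic energy between the separate, relaxed molecules of the two sides at M06-2X/def2-TZVP//B3LYP-D3(BJ)/def2-SVP in the gas phase. Against the geometry's own level, going from B3LYP-D3(BJ)/def2-SVP to M06-2X/def2-TZVP//B3LYP-D3(BJ)/def2-SVP, in electronic energy in the gas phase, raises the barrier, counted from the separated molecules, by 9.7 kcal/mol.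

Last single point, on the same geometries. The step comes out with a barrier in electronic energy above the separated molecules at ωB97M-V/def2-TZVP//B3LYP-D3(BJ)/def2-SVP in the gas phase that comes to 48.6 kcal/mol. Its two sides are separated by a -20.6 kcal/mol reaction energy in electronic energy between the separate, relaxed molecules of the two sides at ωB97M-V/def2-TZVP//B3LYP-D3(BJ)/def2-SVP in the gas phase. And the shift for this level: going from B3LYP-D3(BJ)/def2-SVP to ωB97M-V/def2-TZVP//B3LYP-D3(BJ)/def2-SVP, in electronic energy in the gas phase, raises the barrier, counted from the separated molecules, by 10.2 kcal/mol.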